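The exam question asks for the course of the step below from the reactant end to the product end, with the place and the height of its transition state.

At the reactant end stand two molecules, `CCC[C:10](=[C:8]=[O:5])[C:6](C)=[O:2]` and `C[CH:1]=[O:3]`, and the drawing ends in `CCC[C:10]1=[C:6](C)[O:2][C@H:1](C)[O:3][C:8]1=[O:5]`. As drawn, from left to right, this step is a [4+2] cycloaddition of an alpha-oxoketene with a carbonyl compound to a 1,3-dioxin-4-one.

In the ketene, C10 carries the propyl chain and is double-bonded to C8, and C8 is double-bonded to O5. C10 is also single-bonded to C6, and C6 bears a methyl group and the carbonyl oxygen O2. In the aldehyde, C1 bears a methyl group and a hydrogen and is double-bonded to O3.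

Two bonds form, O2-C1 and C8-O3. The product as drawn holds a six-membered ring. Its ring atoms are C10, C8, C6 and O2 from the ketene and C1 and O3 from the aldehyde, so each molecule supplies part of the ring. In the drawing, C6-C10 rises to a double bond, O2-C6 drops to a single bond, C10-C8 drops to a single bond and C1-O3 drops to a single bond. C8 and O5 are joined by a double bond on both sides of the drawing.

Energies now come into the answer, and here the level is B3LYP-D3(BJ)/def2-SVP in the gas phase and the energies are given in electronic energy, unless something else is named; a barrier is counted from the complex of the two partners. For the bonds, the charges are IAO charges and the bond orders are of Wiberg's kind, in the IAO basis.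

The atoms to watch are O2 and C1 on one side and C8 and O3 on the other. In the calculation, at 24% of the stretch of the path in which the bonds change the electronic energy at B3LYP-D3(BJ)/def2-SVP in the gas phase is 9.3 kcal/mol above the complex of the two partners, with O2-C1 at 2.30 Å (bond order 0.10), C8-O3 at 2.22 Å (0.14).

Where does the transition state lie? The transition state comes at 36% of the stretch of the path in which the bonds change. The two forming bonds have made 18% of their change in bond order at the transition state, on average: by that measure (under 40% early, over 60% late) it is early; where it lies on the way, in per cent of the stretch, is another measure.

How high does it stand? The calculation finds a barrier of 9.6 kcal/mol in electronic energy above the complex of the two partners at B3LYP-D3(BJ)/def2-SVP in the gas phase. Beside it stands a barrier of 12.4 kcal/mol in electronic energy above the complex of the two partners at ωB97M-V/def2-TZVP//B3LYP-D3(BJ)/def2-SVP in the gas phase. The path has a single stage.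

Then O2-C1 and C8-O3 are the bonds to read again. At the next point of the path, at 51% of the stretch of the path in which the bonds change the electronic energy at B3LYP-D3(BJ)/def2-SVP in the gas phase is 8.6 kcal/mol above the complex of the two partners, with O2-C1 at 2.06 Å (bond order 0.27), C8-O3 at 1.90 Å (0.36).

The point at 51% of that stretch is not the path's end: its energy stands 34.8 kcal/mol above the minimum at the product end of the path. Computed, the step carries a -26.2 kcal/mol reaction energy in electronic energy between the minima at the two ends of the path at B3LYP-D3(BJ)/def2-SVP in the gas phase.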